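`Br[C:7]#[N+:2][O-:5].CC(=O)O[C:3]1=[CH:1]CCC1`

The bonds that change in this cycloaddition lie in a ring of five atoms: C7, N2 and O5 of the bromonitrile oxide `Br[C:7]#[N+:2][O-:5]`, and C3 and C1 of the cyclopentenyl acetate `CC(=O)O[C:3]1=[CH:1]CCC1`. As drawn, the three-atom partner carries bromine on C7, a formal positive charge on N2 and a formal negative charge on O5. In the alkene partner, C3 bears the acetoxy group and C1 bears a hydrogen, and both atoms belong to a carbocycle of five members.

The product `CC(=O)O[C@@:3]12CCC[C@@H:1]1[O:5][N:2]=[C:7]2Br` tells what has to happen. C7-C3 forms and O5-C1 forms, so a second ring is closed onto the carbocycle, with C3 and C1 as the shared atoms. Within the nitrile oxide, the triple bond C7-N2 drops to a double bond. In the alkene, C3-C1 drops to a single bond. C3 ends with four substituents other than hydrogen, among them the acetoxy oxygen and the bromine-bearing C7, while C1 ends bonded to O5.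

The drawn structures leave several matters open. Where on the path does the transition state lie? How long are the two forming bonds there, and what bond orders do they have? How high is the barrier? Do the bond changes come in one stage or in several? These are taken in turn, moving from the reactant end of the path to the product end.

Two conventions are needed for what comes next. Throughout, by bond order is meant the Wiberg bond order in the IAO basis, by charge the IAO charge. For the energies, the level is B3LYP-D3(BJ)/def2-SVP in the gas phase and the energies are given in electronic energy, unless something else is named; a barrier is counted from the complex of the two partners.

As to the course of the path as a whole, along the path the bonds change in one stage. The place to look at next is the top of the energy profile, and within the molecule the two contacts that close the ring, from C7 to C3 and from O5 to C1. In the calculation, at 26% of the stretch of the path in which the bonds change the electronic energy at B3LYP-D3(BJ)/def2-SVP in the gas phase is 12.9 kcal/mol above the complex of the two partners, with C7-C3 at 2.28 Å (bond order 0.24), O5-C1 at 2.42 Å (0.18). This point is the saddle point itself: the transition state comes at 26% of the stretch of the path in which the bonds change, and judged by how far the bond changes have come, the transition state is early.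

The height of this point is the barrier of the step, for which the geometry level gives a barrier in electronic energy above the complex of the two partners at B3LYP-D3(BJ)/def2-SVP in the gas phase that comes to 12.9 kcal/mol. A single-point evaluation on the same geometries yields a barrier in electronic energy above the complex of the two partners at ωB97M-V/def2-TZVP//B3LYP-D3(BJ)/def2-SVP in the gas phase that comes to 15.1 kcal/mol.

Beyond the saddle point the question is where each forming bond passes the midpoint of its own change. For the carbon-carbon contact, C7-C3 reaches half of its change at 44% of the stretch of the path in which the bonds change. For the oxygen-carbon contact, O5-C1 reaches half of its change at 52% of that stretch. What these two positions show is stated by the values themselves, and nothing further is claimed here.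

It remains to look at the product side of the path, where the same two distances and their bond orders can be read again alongside the energy relative to the complex. Toward that end, at 76% of the stretch of the path in which the bonds change the electronic energy at B3LYP-D3(BJ)/def2-SVP in the gas phase is 16.8 kcal/mol below the complex of the two partners, with C7-C3 at 1.68 Å (bond order 0.86), O5-C1 at 1.93 Å (0.67).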